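How high is the barrier of this step, and how much does that number depend on the level of theory you choose?

Let us begin with the ring of atoms in which the bonds change, and for that we need the reaction as drawn: `Fc1c(F)c(F)c([N:2]=[N+:9]=[N-:4])c(F)c1F.O=C(C(F)(F)F)[CH:6]=[CH2:1]>>O=C(C(F)(F)F)[C@@H:6]1[N:4]=[N:9][N:2](c2c(F)c(F)c(F)c(F)c2F)[CH2:1]1`. Read the labels on the left side first. N2, N9 and N4 are the three nitrogens of the azide chain, and N2 is the one attached to the ring with five fluorine atoms. C1 is the methylene end of the alkene, and C6 is the carbon that bears the carbonyl group, whose other neighbour is the trifluoromethyl group. Now look at the right side. N2 is joined to C1, N4 is joined to C6, and a closed ring runs through all five of these atoms. So two bonds form, N2-C1 and N4-C6. N2-N9 drops to a single bond. C1-C6 drops to a single bond as well. The step drawn here, read from left to right, is a 1,3-dipolar cycloaddition of an azide to an alkene.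

At the saddle point the reacting atoms form a ring of five atoms, and the structure is s-cis: the non-reacting carbonyl group on C6 has its oxygen on the same side of its bond to C6 as the double bond C1-C6. That saddle point and the minima on both sides were optimised at B3LYP-D3(BJ)/def2-SVP. Every other level you meet below is a single point on those structures. That leaves us three questions. How high is the barrier at the level of the optimisation? What do the other levels give for the same saddle point? And how large is the shift between that level and each of the others?

Take the first question. Here the level is B3LYP-D3(BJ)/def2-SVP in the gas phase, energies are told in electronic energy and a barrier is measured from the separated molecules, save where something else is named. For the step as drawn, the calculation gives a barrier of 7.8 kcal/mol at B3LYP-D3(BJ)/def2-SVP in the gas phase, in electronic energy, above the separated molecules.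

Now the second question, one level at a time, with the structures left as they are. The first single point brings a barrier of 13.3 kcal/mol at B3LYP/6-31G(d)//B3LYP-D3(BJ)/def2-SVP in the gas phase, in electronic energy, above the separated molecules. The second single point brings a barrier of 12.9 kcal/mol at ωB97X-D/6-311+G(d,p)//B3LYP-D3(BJ)/def2-SVP in the gas phase, in electronic energy, above the separated molecules. The third comes out as a barrier of 15.9 kcal/mol at ωB97X-D/def2-TZVP//B3LYP-D3(BJ)/def2-SVP in the gas phase, in electronic energy, above the separated molecules.

While we have these levels in hand, look at the two ends of the path as well. The level of the optimisation has a -23.2 kcal/mol reaction energy at B3LYP-D3(BJ)/def2-SVP in the gas phase, in electronic energy, between the separate, relaxed molecules of the two sides. In the same order as before, the single points come to a -18.4 kcal/mol reaction energy at B3LYP/6-31G(d)//B3LYP-D3(BJ)/def2-SVP in the gas phase, in electronic energy, between the separate, relaxed molecules of the two sides. Next stands a -26.0 kcal/mol reaction energy at ωB97X-D/6-311+G(d,p)//B3LYP-D3(BJ)/def2-SVP in the gas phase, in electronic energy, between the separate, relaxed molecules of the two sides. The last entry is a -22.8 kcal/mol reaction energy at ωB97X-D/def2-TZVP//B3LYP-D3(BJ)/def2-SVP in the gas phase, in electronic energy, between the separate, relaxed molecules of the two sides.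

That brings us back to the barrier and to the third question, taken in the same order. From B3LYP-D3(BJ)/def2-SVP to B3LYP/6-31G(d)//B3LYP-D3(BJ)/def2-SVP the barrier, counted from the separated molecules, rises by 5.5 kcal/mol; both barriers are in electronic energy in the gas phase. For the second single point, from B3LYP-D3(BJ)/def2-SVP to ωB97X-D/6-311+G(d,p)//B3LYP-D3(BJ)/def2-SVP the barrier, counted from the separated molecules, rises by 5.1 kcal/mol; both barriers are in electronic energy in the gas phase. And for the third, from B3LYP-D3(BJ)/def2-SVP to ωB97X-D/def2-TZVP//B3LYP-D3(BJ)/def2-SVP the barrier, counted from the separated molecules, rises by 8.1 kcal/mol; both barriers are in electronic energy in the gas phase.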